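`CC(=O)[C:7]#[N+:3][N-:1]C.COC(=O)[C:2]#[N:5]`

The reacting carbon C7 of `CC(=O)[C:7]#[N+:3][N-:1]C` carries an acetyl group, and its only other neighbour is N3, joined to it by a triple bond. N3 bears the positive formal charge and is bonded to N1, which bears the negative formal charge and a methyl group. The second reactant, `COC(=O)[C:2]#[N:5]`, has a methyl ester group on C2, and C2 is joined to N5 by a triple bond. N5 has no other neighbour. The carbonyl carbon of the acetyl group is thus the direct neighbour of C7, and the carbonyl carbon of the ester group is the direct neighbour of C2. The chain C7, N3, N1 holds three atoms, and the unit C2, N5 holds two.

The reaction as drawn is `CC(=O)[C:7]#[N+:3][N-:1]C.COC(=O)[C:2]#[N:5]>>COC(=O)[c:2]1[n:1](C)[n:3][c:7](C(C)=O)[n:5]1`. As drawn, from left to right, this step is a 1,3-dipolar cycloaddition of a nitrile imine to a nitrile.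

The drawn product, `COC(=O)[c:2]1[n:5][c:7](C(C)=O)[n:3][n:1]1C`, holds a five-membered ring. All atoms of both reactants stay in it. N1 keeps its methyl group, C2 its ester group and C7 its acetyl group. In the ring, N3 stands between N1 and C7, and N5 stands between C7 and C2. Two bonds form: C7-N5 and N1-C2. C7-N3 and N5-C2 are drawn as triple bonds in the reactants and as ring bonds in the product.

The path from these reactants to that ring comes next. What follows is electronic energy at B3LYP-D3(BJ)/def2-SVP in the gas phase wherever nothing else is named, with each barrier counted from the complex of the two partners. Bond orders are Wiberg bond orders in the IAO basis and charges are IAO charges.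

Where does the transition state lie? The transition state lies at 27% of the stretch of the path in which the bonds change.

How high is the barrier? The calculation gives a barrier of 9.2 kcal/mol in electronic energy above the complex of the two partners at B3LYP-D3(BJ)/def2-SVP in the gas phase. Beside it stands a barrier of 11.7 kcal/mol in electronic energy above the complex of the two partners at ωB97M-V/def2-TZVP//B3LYP-D3(BJ)/def2-SVP in the gas phase.

The atoms to look at now are the pairs C7 and N5, and N1 and C2. At 27% of the stretch of the path in which the bonds change the electronic energy at B3LYP-D3(BJ)/def2-SVP in the gas phase is 9.2 kcal/mol above the complex of the two partners, with C7-N5 at 2.11 Å (bond order 0.27), N1-C2 at 2.31 Å (0.18).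

How far have the two forming bonds come at the transition state? The two forming bonds have made 17% of their change in bond order at the transition state, on average: by that measure (under 40% early, over 60% late) it is early; where it lies on the way, in per cent of the stretch, is another measure. The path runs in one stage.

The same two bonds, C7-N5 and N1-C2, are the ones to read once more. At 97% of the stretch of the path in which the bonds change the electronic energy at B3LYP-D3(BJ)/def2-SVP in the gas phase is 57.1 kcal/mol below the complex of the two partners, with C7-N5 at 1.40 Å (bond order 1.24), N1-C2 at 1.48 Å (1.14). At 97% of that stretch the path is not yet at its end: the energy there lies 21.2 kcal/mol above the minimum at the product end of the path. The step has a reaction energy in electronic energy between the minima at the two ends of the path at B3LYP-D3(BJ)/def2-SVP in the gas phase that comes to -78.3 kcal/mol.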